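The forecaster's first thought would be to ask which molecule gives up hydrogen and which one takes it. The step as drawn is `[CH3:9][OH:7].C[C:4](c1ccoc1)=[O:3]>>[CH2:9]=[O:7].C[C@@H:4](c1ccoc1)[OH:3]`. As drawn, from left to right, this step is an uncatalysed transfer of two hydrogens from an alcohol to a carbonyl group. Partner A is `[CH3:9][OH:7]`, which bears H9, H7, O7 and C9, and partner B is `C[C:4](=[O:3])c1ccoc1`, which bears O3 and C4. In partner A, C9 carries H9 and is joined to O7, and O7 carries H7. In partner B, the carbonyl carbon C4 carries a methyl group and a five-membered furan ring, and O3 is its carbonyl oxygen. H9 has to leave C9 and land on C4, while H7 has to leave O7 and land on O3. As those two bonds form and the other two break, C9-O7 gains double-bond character and C4-O3 drops to a single bond.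

The forecaster reasoned that with no base and no metal the whole burden should fall on weakening two strong bonds at once. It reasoned that the methyl group and the conjugated furan ring should make C4 a reluctant acceptor. It also reasoned that a carbon bearing only hydrogens should poorly stabilise the positive character that develops as H9 departs. The forecaster thought that oxidising partner A should cost more than reducing partner B gives back, so the step should be uphill. The forecaster concluded that the barrier should carry all of this burden. For the geometry, the forecaster pictured a hydride-like H9 stretched well away from C9. The forecaster expected the proton passing between O7 and O3 to have moved somewhat less, with a shorter stretch of O7-H7. The forecaster reasoned that an uphill step with a barrier of this kind should place the transition state near the middle of the path.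

Now for the energies: the level is ωB97M-V/def2-TZVP//B3LYP-D3(BJ)/def2-SVP in the gas phase and the energies are given in electronic energy, unless something else is named; a barrier is counted from the complex of the two partners. Reshaping the two molecules for the reaction has its price: the electronic distortion energy of partner A at B3LYP-D3(BJ)/def2-SVP in the gas phase, 58.9 kcal/mol, is larger than that of partner B, 17.7 kcal/mol. Set against that stands an electronic interaction energy of -50.5 kcal/mol between the two distorted partners at the transition state at B3LYP-D3(BJ)/def2-SVP in the gas phase. A first figure for the climb is a barrier of 26.0 kcal/mol in electronic energy above the separated molecules at B3LYP-D3(BJ)/def2-SVP in the gas phase. The calculation puts the step itself at a barrier of 41.8 kcal/mol in electronic energy above the complex of the two partners at ωB97M-V/def2-TZVP//B3LYP-D3(BJ)/def2-SVP in the gas phase. The blind forecast of 41.0 kcal/mol for the barrier in electronic energy above the complex of the two partners at ωB97M-V/def2-TZVP//B3LYP-D3(BJ)/def2-SVP in the gas phase came out 0.8 kcal/mol too low, which counts as a hit. Next comes a reaction energy of 11.5 kcal/mol in electronic energy between the minima at the two ends of the path at ωB97M-V/def2-TZVP//B3LYP-D3(BJ)/def2-SVP in the gas phase. Turning to the orbitals, the gap from the HOMO of partner A to the LUMO of partner B at B3LYP-D3(BJ)/def2-SVP, 6.0 eV, is smaller than the gap from the HOMO of partner B to the LUMO of partner A at B3LYP-D3(BJ)/def2-SVP, 8.2 eV.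

Now the saddle point itself, beginning with the carbon that gives up its hydrogen. The calculation has H9-C9 at 1.11 Å at the reactant end of the path and H9-C9 at 1.33 Å at the transition state. The forecast of 1.40 Å for H9-C9 came out 0.07 Å too long, which counts as a hit. The oxygen that gives up its hydrogen comes next, with O7-H7 at 0.98 Å at the reactant end of the path and O7-H7 at 1.28 Å at the transition state. The forecast of 1.18 Å for O7-H7 came out 0.10 Å too short, which counts as a hit. On the receiving side, the optimised structure has H9-C4 at 1.36 Å and H7-O3 at 1.12 Å. These new bonds end up as H9-C4 at 1.11 Å at the product end of the path and H7-O3 at 0.97 Å.

Lengths tell one part of the story, and bond orders tell another. Charges are IAO charges and bond orders are Wiberg bond orders in the IAO basis, at B3LYP-D3(BJ)/def2-SVP. The two carbon-oxygen bonds stand at a bond order of 1.37 for C9-O7 at the transition state and a bond order of 1.23 for C4-O3. Between the two molecules, partner A has given up 0.17 e of charge at the transition state, and partner B has taken up 0.17 e of charge at the transition state.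

How far has each hydrogen travelled? For H9, H9-C9 has made 49% of its change in bond order at the transition state, and H9-C4 has made 48% of its change in bond order. At the transition state, H9-C9 and H9-C4 are about equally far along. For H7, O7-H7 has made 60% of its change in bond order at the transition state, and H7-O3 has made 61% of its change in bond order. H7-O3 and O7-H7 are about equally far along at the transition state. The forecaster's guess that the proton would have moved less than H9 does not hold: H7 is further along, and O7-H7 has stretched more than H9-C9. The path has a single stage, and the structure at its top has a synchronicity of 0.93 at the transition state. The four forming and breaking bonds have made 54% of their change in bond order on average at the transition state. The blind forecast that the transition state would be central holds: this is a central transition state.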